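Which bonds have to be made and broken, and between which labelled atoms, in `CC(=O)[N-:3][N+:1](C)=[CH2:8].CCC[CH:9]=[CH2:2]>>CCC[C@H:9]1[CH2:8][N:1](C)[N:3](C(C)=O)[CH2:2]1`? The step drawn here, read from left to right, is a 1,3-dipolar cycloaddition of an azomethine imine to an alkene. Two bonds are new on the product side: C8-C9 and N3-C2. What is gone? No pair of atoms comes apart, but each reactant gives up a double bond: C8-N1 drops to a single bond, and C9-C2 drops to a single bond.

Now look at each molecule in turn. On the left you have the azomethine imine, `[CH2:8]=[N+:1](C)[N-:3]C(C)=O`. Its N3 bears the formal negative charge and an acetyl group. Its N1 bears the formal positive charge and a methyl group, and C8 is a methylene end. The partner is the alkene `[CH2:2]=[CH:9]CCC`: C2 is its methylene end, and C9 carries a propyl chain and one hydrogen. And on the right? You have one neutral molecule, `CCC[C@H:9]1[CH2:8][N:1](C)[N:3](C(C)=O)[CH2:2]1`, with a saturated five-membered ring that runs C9, C8, N1, N3, C2. What is new at C9? Its four neighbours are now the propyl chain, a hydrogen, C8 and C2, and the product is drawn with one configuration at this stereocentre.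

All energies are electronic energies in the gas phase; by reaction energy is meant the difference between the separate, relaxed molecules of the two sides; both levels are run on one set of geometries, from B3LYP-D3(BJ)/def2-SVP. This step's reaction energy is -47.2 kcal/mol at B3LYP-D3(BJ)/def2-SVP and -49.2 kcal/mol at ωB97M-V/def2-TZVP; the shift is -2.0 kcal/mol. In this class, with 238 steps counted, the same change of level shifts the reaction energy by -1.9 kcal/mol in the median, by -2.9 kcal/mol to -0.7 kcal/mol in eight of ten; among those counted, this step lies inside that span. Given a further step of the class, the reaction energy at ωB97M-V/def2-TZVP is estimated as the one at B3LYP-D3(BJ)/def2-SVP less 1.9 kcal/mol, allowing 1.2 kcal/mol (how far the span above reaches from its median); the margin tells how well the one level can stand in for the other in this class, not how accurate either is. This step by the rule: -47.2 kcal/mol less 1.9 kcal/mol comes to -49.1 kcal/mol, against -49.2 kcal/mol at ωB97M-V/def2-TZVP; 0.1 kcal/mol apart, inside the margin.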